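Let us look at the groups around the reacting atoms in `COc1cccc(-c2cc(C(=O)Nc3ccc(-c4ccc(OC5CCN(C)CC5)[c:7]c4OC[CH:3]=[CH2:9])cc3)ccc2OC)c1>>COc1cccc(-c2cc(C(=O)Nc3ccc(-c4ccc(OC5CCN(C)CC5)[c:7]5c4OC[CH:3][CH2:9]5)cc3)ccc2OC)c1`. C7 is the radical carbon of a benzene ring. On one side it has the ring carbon bearing the allyloxy group, and on the other the ring carbon bearing the oxygen of the piperidinyl ether. C3 and C9 are the double bond of the allyl group, and C9 is its terminal methylene. In the drawing, C9-C7 forms and C9-C3 becomes single, and the radical sits on C3 in the product.

In kind, the step is a six-membered ring closure by an aryl radical on an allyl group.

What should we anticipate from these structures? The forecaster reasoned that aryl radicals add to unactivated alkenes with small intrinsic barriers. It argued that the short tether would make this closure harder, since the chain would have to twist to bring the radical orbital to the far end of the double bond. The forecaster expected an early transition state from so reactive a radical, so the forming C9-C7 bond should be long. The ring constraint should tighten it slightly.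

Now we turn to the geometry, and we begin with the double bond. In the reactant we find a C9-C3 separation of 1.32 Å at the start of the path. At the saddle point we have a C9-C7 distance of 2.27 Å at the saddle, alongside C9-C3 measuring 1.35 Å at the transition state. The guess of 2.28 Å for C9-C7 came out 0.01 Å too long. On the other side of the saddle point, the product carries a C9-C7 length of 1.51 Å at the product end of the path, alongside C9-C3 measuring 1.48 Å in the path's last minimum.

Next we ask how high the step is. Barriers start from the minimum at the start of the path, as gas-phase electronic energy. Behind both energies and geometries stands OrbMol v2, a neural network potential. For this closure we write an 8.8 kcal/mol barrier on the board. The blind forecast of 8.5 kcal/mol for the barrier proved 0.3 kcal/mol too low. The last entry on the board is a reaction energy that comes to -34.9 kcal/mol between the path's two minima. A single initial conformer lies behind the barrier. The potential approximates ωB97M-V/def2-TZVPD.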